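On seeing the structures, the forecaster thought of a single chain of five atoms. The step under discussion is drawn as `CC(C)(C)[S@@:2](=O)[O:6][CH2:4][C:3]#[CH:8]>>CC(C)(C)[S@:2](=O)([CH:8]=[C:3]=[CH2:4])=[O:6]`. The step drawn here, read from left to right, is a [2,3] rearrangement of a propargyl sulfinate to an allenyl sulfone.

On the left, S2 carries a tert-butyl group, one doubly bound oxygen and O6. O6 is bonded to the methylene carbon C4, C4 to the alkyne carbon C3, and C3 by a triple bond to the terminal carbon C8. The chain S2, O6, C4, C3, C8 has S2 and C8 at its two ends, and these two atoms share no bond on this side. On the right, C8 is bonded to S2, O6 is doubly bound to sulfur beside the other oxygen, and C8, C3 and C4 make up an allene with a methylene end. The drawing fixes the bookkeeping: C8-S2 forms and C4-O6 breaks. C3-C4 rises to a double bond, O6-S2 rises to a double bond, and C8-C3 goes from a triple bond to a double bond. The tert-butyl group stays on S2 on both sides.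

The forecaster pictured a compact ring of these five atoms at the transition state. It reasoned that C4-O6 would lengthen as C8 swung toward sulfur. The forecaster expected the triple bond to relax into the cumulated double bonds of the allene. The forecaster judged that the sulfone should be strongly favoured over the sulfinate. It argued that a sulfur-carbon bond and a second sulfur-oxygen double bond would be gained for two weaker single bonds. The forecaster concluded that a strongly exothermic step through a compact cyclic array should pass an early transition state. At that point the carbon-oxygen bond would be stretched past its normal length and still unbroken, and the carbon-sulfur bond would still be long. The forecaster assumed that the large covalent radius of sulfur would add to that length. The forecaster reasoned that rearrangements of propargyl sulfinates would proceed under mild heating, and it inferred its barrier from that.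

The calculation locates a saddle point with a single imaginary frequency of 202i cm-1. The two bonds drawn as changing come next. For the new bond, the path ends with a C8-S2 distance of 1.81 Å at the product end of the path. The saddle point itself has a C8-S2 distance of 1.97 Å at the transition state. The forecast of 2.45 Å for C8-S2 was 0.48 Å too long. The carbon-oxygen bond opens the path with a C4-O6 distance of 1.43 Å at the reactant end of the path, and the saddle point has a C4-O6 distance of 1.55 Å at the transition state. The forecast of 2.05 Å for C4-O6 was 0.50 Å too long.

Now the energies: what follows is electronic energy at ωB97M-V/def2-TZVP on geometries from B3LYP-D3(BJ)/def2-SVP in the gas phase wherever nothing else is named, with each barrier counted from the reactant at its lowest located minimum. Across the whole step the calculation gives a -14.3 kcal/mol reaction energy in electronic energy between the separate, relaxed molecules of the two sides at ωB97M-V/def2-TZVP//B3LYP-D3(BJ)/def2-SVP in the gas phase. The climb to the saddle point comes out as a 27.9 kcal/mol barrier in electronic energy above the reactant at its lowest located minimum at ωB97M-V/def2-TZVP//B3LYP-D3(BJ)/def2-SVP in the gas phase. The blind forecast of 23.0 kcal/mol for the barrier in electronic energy above the reactant at its lowest located minimum at ωB97M-V/def2-TZVP//B3LYP-D3(BJ)/def2-SVP in the gas phase was 4.9 kcal/mol too low.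

What remains is the look of the transition state, and for this question charges are IAO charges and bond orders are Wiberg bond orders in the IAO basis, at B3LYP-D3(BJ)/def2-SVP. The two drawn changes stand at a C8-S2 bond order of 0.59 at the transition state and a C4-O6 bond order of 0.76. The neighbouring bonds of the chain show a C3-C4 bond order of 1.17, a C8-C3 bond order of 2.11 and an O6-S2 bond order of 0.83. Sulfur enters with a charge of 1.18 e on S2 at the reactant end of the path and stands at a charge of 1.57 e on S2 at the transition state. The terminal carbon enters with a charge of -0.21 e on C8 at the reactant end of the path and stands at a charge of -0.36 e on C8 at the transition state. In the motion across the saddle point, C8-S2 makes up 93% of the stretching of the two forming and breaking bonds in the imaginary mode, and C4-O6 makes up 7% of the stretching of the two forming and breaking bonds in the imaginary mode. Counted as progress along the path, C8-S2 stands at 79% of its change in bond order at the transition state, while C4-O6 stands at 19% of its change in bond order. On average the two forming and breaking bonds stand at 49% of their change in bond order, with a synchronicity of 0.39 at the transition state. The blind forecast that the transition state would be early does not hold: this is a central transition state.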